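`C[C:1]([CH:7]=[CH2:5])=[CH2:6].C1CC1[CH:2]=[O:9]`

The bonds to make are two: C6-C2 forms between a methylene end of the diene and the carbonyl carbon, and C5-O9 forms between the other methylene end and the carbonyl oxygen. No connection between two atoms is lost outright; what gives way is bond order. C2-O9, the carbonyl bond, drops to a single bond, C6-C1 drops to a single bond, C7-C5 drops to a single bond, and C1-C7 rises to a double bond. The whole change, as drawn, is `C[C:1]([CH:7]=[CH2:5])=[CH2:6].C1CC1[CH:2]=[O:9]>>C[C:1]1=[CH:7][CH2:5][O:9][C@H:2](C2CC2)[CH2:6]1`.

The diene is isoprene, `C[C:1]([CH:7]=[CH2:5])=[CH2:6]`. Its chain of four carbons runs from C6 through C1 and C7 to C5. C1 is an inner carbon of that chain and bears a methyl group; C7, the other inner carbon, bears a hydrogen. C5 and C6 are unsubstituted methylene ends: C6 is bonded directly to the methyl-bearing carbon, and C5 is reached from that carbon through C7.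

The second molecule is cyclopropanecarbaldehyde, `C1CC1[CH:2]=[O:9]`. Its carbonyl carbon C2 bears one hydrogen and a cyclopropyl group, and O9 is bonded to C2 alone. The three-membered ring of that group is attached directly to a reacting atom, and none of its own bonds changes.

At the transition state the reacting atoms form a ring of six atoms, and the approach is exo.

The product is `C[C:1]1=[CH:7][CH2:5][O:9][C@H:2](C2CC2)[CH2:6]1`. Its six-membered ring holds one oxygen and five carbons, in the sequence C1, C7, C5, O9, C2, C6. The methyl group stays on C1, which is one end of the ring's double bond. The cyclopropyl group stays on C2, now a stereocentre that also bears a hydrogen and is bonded to O9 and C6. C5 and C6 are ring methylene groups, and C6 separates the carbon bearing the methyl group from the carbon bearing the cyclopropyl group.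

For this reaction's class there is a card, counted over 54 reactions that we computed ourselves; as drawn, each is a hetero-Diels-Alder reaction of a diene with a heterodienophile, and each has a path that joins its two ends; all of them are computed here along the path that takes the exo approach, form pairings other than those of a cyclopentadiene, a furan, butadiene or a 1-substituted open-chain diene with an aliphatic aldehyde, and have 7 to 10 non-hydrogen atoms in all. The level is ωB97M-V/def2-TZVP//B3LYP-D3(BJ)/def2-SVP in the gas phase, the energies are electronic, and a barrier counts from the separated molecules. On the card the middle eight tenths of the barriers run from 19.9 kcal/mol to 29.4 kcal/mol, around a median of 22.3 kcal/mol. Tried on its own members, each left out in turn, the median of the others misses the calculated barrier by 2.8 kcal/mol on the mean; 52% of these estimates lie within two kcal/mol. The card's estimate for this reaction, made without it, comes to 22.3 kcal/mol. The calculation gives a barrier of 29.5 kcal/mol. Against the card's middle eight tenths this barrier lies at the span's upper edge. The estimate is 7.2 kcal/mol too low; this miss is larger than the card's mean error, 2.8 kcal/mol. At the saddle point, for C6-C2 eight of ten of the card's reactions have 1.74 Å to 2.08 Å, the card estimates 1.95 Å, and the calculation gives 2.06 Å; for C5-O9 eight of ten of the card's reactions have 2.00 Å to 2.30 Å, the card estimates 2.19 Å, and the calculation gives 2.04 Å. By how far its bonds have changed, this is a central transition state.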